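`O=[C:2]=[C:9](Cl)Cl.CC(C)(C(=O)C(F)(F)F)[C:4]#[CH:6]`

The bonds to be made and broken are read from the labelled atoms C2, C9, C4 and C6 of `O=[C:2]=[C:9](Cl)Cl.CC(C)(C(=O)C(F)(F)F)[C:4]#[CH:6]>>CC(C)(C(=O)C(F)(F)F)[C:4]1=[CH:6][C:9](Cl)(Cl)[C:2]1=O`. As drawn, from left to right, this step is a [2+2] cycloaddition of a ketene with an alkyne to a cyclobutenone. The left side holds two molecules. The first, `O=[C:2]=[C:9](Cl)Cl`, is the ketene: C2 stands between the oxygen atom and C9, with a double bond to each, and two chlorine atoms sit on C9. The second, `[CH:6]#[C:4]C(C)(C)C(=O)C(F)(F)F`, is the alkyne, with its triple bond between C4 and C6. C6 is the terminal carbon and carries a hydrogen atom. C4 carries a quaternary carbon, which bears two methyl groups and a carbonyl group, and the carbonyl carbon of that group is joined to a trifluoromethyl group. The right side holds one molecule, the cyclobutenone `CC(C)(C(=O)C(F)(F)F)[C:4]1=[CH:6][C:9](Cl)(Cl)[C:2]1=O`, whose ring has four carbon atoms. C9-C6 forms between the chlorine-bearing carbon of the ketene and the terminal carbon of the alkyne. C2-C4 forms between the central carbon of the ketene and the substituted carbon of the alkyne. No connection between atoms present on the left side is lost. C9-C2 drops to a single bond, and C4-C6 drops to a double bond. C2 is the carbonyl carbon of the ring on the right side, C9 is its saturated carbon, and C4 and C6 are its two alkene carbons. Energies, geometries and harmonic frequencies alike come from B3LYP-D3(BJ)/def2-SVP, gas phase; in this class two molecules become one; both reaction energies are differences between the separate, relaxed molecules of the two sides, product side less reactant side; 298.15 K, every species an ideal gas at 1 atm; the entropy term means minus the temperature times the entropy of the product side less that of the reactant side, so lost entropy shows as a plus. A correction of +16.2 kcal/mol leads from this step's reaction energy of -58.3 kcal/mol in electronic energy to -42.1 kcal/mol in free energy. +13.6 kcal/mol is the entropy term by itself: two freely moving molecules have become one, which trades translation and rotation for vibration; beside the entropy term stands +2.6 kcal/mol of zero-point energy and thermal enthalpy. Over 30,148 computed steps of every class in which two molecules become one (up to 28 non-hydrogen atoms), the correction has a median of +18.1 kcal/mol, and four in five lie between +16.0 kcal/mol and +19.8 kcal/mol; a step of an unknown class can go by the rule by the count of molecules: add 18.1 kcal/mol to its electronic reaction energy, with a margin of 2.1 kcal/mol. The margin is too narrow for some kinds of joining, though, whose correction is only about 15 kcal/mol. In this one class 108 steps are counted: median correction +16.4 kcal/mol, four fifths of them between +15.1 kcal/mol and +18.1 kcal/mol; the step told here stands inside that range. The class's own rule puts the reaction energy in free energy of a further step of the class at its electronic reaction energy plus 16.4 kcal/mol, margin 1.7 kcal/mol (how far that range reaches from its median: at least four in five of the counted steps stay within that margin); it is the correction's spread that the margin measures: how accurate the reaction energy is at this level is another matter. Worked on this step, the rule by the count of molecules gives -40.2 kcal/mol; the calculation has -42.1 kcal/mol; the two lie 1.9 kcal/mol apart, inside the count's margin of 2.1 kcal/mol. The class's rule, worked likewise: -58.3 kcal/mol plus 16.4 kcal/mol gives -41.9 kcal/mol, and that lies 0.2 kcal/mol from the computed -42.1 kcal/mol, inside the class's margin of 1.7 kcal/mol; here the class's rule comes nearer.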